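Start with the drawing: `CC[C@@]1(C)C[C@H:7]2[CH:2]=[N:5][C@@H:9]1[N:8]=[N:4]2>>CC[C@@]1(C)C[CH:7]=[CH:2][N:5]=[CH:9]1.[N:4]#[N:8]`. C9 carries one hydrogen and is bonded to N5, N8 and a quaternary carbon with an ethyl and a methyl group. C7 also carries one hydrogen and is bonded to C2, N4 and a methylene group, and that methylene group links back to the quaternary carbon. A carbon-nitrogen double bond joins C2 and N5. A nitrogen-nitrogen double bond joins N4 and N8, and that pair bridges C7 and C9.

The step drawn here, read from left to right, is a retro-Diels-Alder loss of dinitrogen from the bicyclic adduct of an azine and an alkene.

C7-N4 breaks and N8-C9 breaks, and N4-N8 leaves as the triple bond of dinitrogen. C7-C2 rises to a double bond, C9-N5 rises to a double bond, and N5-C2 drops to a single bond. The ring that holds the quaternary carbon has six atoms on both sides of the arrow, and the ethyl and methyl groups stay on that carbon.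

The forecaster reasoned that the imine beside the breaking bonds would stabilize the transition state by delocalization. That delocalization should keep the barrier down. One would also expect the new triple bond of dinitrogen and the conjugated pair of double bonds to carry the reaction energy downhill.

How high is the climb, and which of its numbers goes in the notebook? The level is ωB97M-V/def2-TZVP//B3LYP-D3(BJ)/def2-SVP in the gas phase and the energies are given in electronic energy, unless something else is named; a barrier is counted from the reactant at its lowest located minimum. On that footing the calculation finds a barrier in electronic energy above the reactant at its lowest located minimum at ωB97M-V/def2-TZVP//B3LYP-D3(BJ)/def2-SVP in the gas phase that comes to 11.8 kcal/mol. The blind forecast of 22.0 kcal/mol for the barrier in electronic energy above the reactant at its lowest located minimum at ωB97M-V/def2-TZVP//B3LYP-D3(BJ)/def2-SVP in the gas phase came out 10.2 kcal/mol too high.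

The same saddle point can be quoted in several kinds of energy, so it pays to walk through them in turn. Next on the ladder comes a barrier in electronic energy with zero-point energy above the reactant at its lowest located minimum at ωB97M-V/def2-TZVP//B3LYP-D3(BJ)/def2-SVP in the gas phase that comes to 10.0 kcal/mol. The following rung holds a barrier in enthalpy above the reactant at its lowest located minimum at ωB97M-V/def2-TZVP//B3LYP-D3(BJ)/def2-SVP in the gas phase that comes to 10.1 kcal/mol.

The quantity that goes into a rate is the cost of reaching the saddle point with heat and molecular motion counted in. For that quantity the result is a barrier in free energy (harmonic, 1 atm) above the reactant at its lowest located minimum at ωB97M-V/def2-TZVP//B3LYP-D3(BJ)/def2-SVP in the gas phase that comes to 10.0 kcal/mol. The other standard state has a barrier in free energy (harmonic, 1 M) above the reactant at its lowest located minimum at ωB97M-V/def2-TZVP//B3LYP-D3(BJ)/def2-SVP in the gas phase that comes to 10.0 kcal/mol. A separate treatment of the low modes brings a barrier in free energy (low modes after Grimme, 1 atm) above the reactant at its lowest located minimum at ωB97M-V/def2-TZVP//B3LYP-D3(BJ)/def2-SVP in the gas phase that comes to 9.9 kcal/mol. That treatment in the other standard state has a barrier in free energy (low modes after Grimme, 1 M) above the reactant at its lowest located minimum at ωB97M-V/def2-TZVP//B3LYP-D3(BJ)/def2-SVP in the gas phase that comes to 9.9 kcal/mol.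

Now to where the step leads. The step has a -36.9 kcal/mol reaction energy in electronic energy between the minima at the two ends of the path at ωB97M-V/def2-TZVP//B3LYP-D3(BJ)/def2-SVP in the gas phase. The calculation also holds a -34.2 kcal/mol reaction energy in electronic energy between the minima at the two ends of the path at B3LYP-D3(BJ)/def2-SVP in the gas phase. It further gives a -33.5 kcal/mol reaction energy in electronic energy between the separate, relaxed molecules of the two sides at ωB97M-V/def2-TZVP//B3LYP-D3(BJ)/def2-SVP in the gas phase. The blind forecast of -48.0 kcal/mol for the reaction energy in electronic energy between the separate, relaxed molecules of the two sides at ωB97M-V/def2-TZVP//B3LYP-D3(BJ)/def2-SVP in the gas phase came out 14.5 kcal/mol too low.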